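Groups on the reacting atoms first, as drawn in `N=[C:9]=[CH2:3].C=[C:5](C)[C:7](=O)O>>[H]/N=[C:9](/[CH2:3][C:7](=O)O)[C:5](=C)C`: C3 is a methylene end, C9 carries a nitrogen, C5 carries a methyl group and a methylene end, and C7 is the carbon of a carboxylic acid group. In this step two carbon-carbon bonds form, a carbon-carbon bond breaks and a carbon-carbon double bond becomes a single bond; the steps of its class, steps that start from two molecules, taken from a public data set and computed anew, all share this pattern of bonds between the same elements. The class takes in which changing bonds share an atom and leaves out all else in a structure; in size the members go up to 10 non-hydrogen atoms. The ketenimine `[CH2:3]=[C:9]=N` is the parent one: C9 holds two double bonds, one to C3 and one to a nitrogen with a single hydrogen, and C3 bears two hydrogens. In the methacrylic acid `C=[C:5](C)[C:7](=O)O`, a single bond joins the acid carbon C7 to C5, and C5 is an alkene carbon. C5-C7 breaks. C3-C7 forms, and the methylene end of the ketenimine now takes the acid group. C9-C5 forms, which ties the two carbon frames at the central carbon of the ketenimine. C3-C9 drops to a single bond. The reacting atoms are C3, C9, C5 and C7, and at the saddle point they form a ring of four atoms. New in the product `[H]/N=[C:9](/[CH2:3][C:7](=O)O)[C:5](=C)C` are C3-C7 and C9-C5: C3 is a methylene between C9 and the acid group, C9 bears C3, C5 and the nitrogen, and C5 has C9 in the place of the acid group. One level throughout, B3LYP-D3(BJ)/def2-SVP, geometries and harmonic frequencies included; 298.15 K, ideal gases at 1 atm each; in this class two molecules meet at the saddle point; each barrier is taken from the separated molecules. To the electronic barrier are added the changes in zero-point energy and thermal enthalpy and the entropy term, which is minus the temperature times the change in entropy. This step's barrier: 64.4 kcal/mol in electronic energy, 74.9 kcal/mol in free energy; the correction is +10.5 kcal/mol. By itself the entropy term is +11.6 kcal/mol: two molecules that moved freely are one unit at the saddle point, and that motion is now vibration. 186 steps of the class are counted: their median correction is +13.8 kcal/mol, and four of five run from +12.2 kcal/mol to +15.2 kcal/mol; this step's correction lies under that range. For a further step of the class: its electronic barrier plus 13.8 kcal/mol, margin 1.6 kcal/mol: enough in at least four of five counted steps. The rule's answer for this step is 78.2 kcal/mol, the calculated barrier 74.9 kcal/mol; they part by 3.3 kcal/mol: outside the margin.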